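`Br[c:2]1[cH:4][cH:1]o[cH:9]1.C[N:6]=[O:5]>>C[N:6]1[C@@H:1]2O[C@@H:9]([C:2](Br)=[CH:4]2)[O:5]1`

A furan ring bearing bromine meets a nitroso compound whose nitrogen carries a methyl group. The two ring carbons next to the furan oxygen join the nitroso pair, giving a bicycle bridged by that oxygen: C1-N6 forms and C9-O5 forms. Of the two new bonds, the carbon-nitrogen bond on the side away from bromine and the carbon-oxygen bond beside the brominated carbon, which has come furthest at the transition state?

The reacting atoms form a ring of six atoms at the endo transition state, and at the reactant end of the path the two partners lie side by side in one complex.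

The Wiberg bond orders (IAO basis, at B3LYP-D3(BJ)/def2-SVP) of the bonds that change, each at the reactant end of the path, at the transition state and at the product end: C1-N6 0.01, 0.69, 0.94; C9-O5 0.01, 0.37, 0.92; C4-C2 1.24, 1.51, 1.82; C1-C4 1.62, 1.11, 0.98; C2-C9 1.59, 1.28, 0.96; N6-O5 1.91, 1.32, 0.95.

C1 is the furan carbon whose ring neighbour C4 bears hydrogen, C9 the one next to the brominated C2, and among the bonds that form or break the one furthest along at the transition state is C1-N6, which forms, at 73% of its change in bond order; the one least far along is C9-O5, which forms, at 39%.

The IAO charges on the labelled atoms, at B3LYP-D3(BJ)/def2-SVP, in e, again at the reactant end of the path, the transition state and the product end: C1 0.03, 0.14, 0.17; C4 -0.21, -0.20, -0.20; C2 -0.13, -0.11, -0.10; C9 0.02, 0.13, 0.26; N6 0.08, 0.01, -0.09; O5 -0.24, -0.37, -0.33.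

O5 is the nitroso oxygen, bonded as drawn to the methyl-bearing nitrogen N6 alone, and among the labelled atoms O5 has become more negative by 0.13 e on the way to the transition state, more than any other. C9 and C1 both sit next to the furan oxygen, which becomes the bridge of the bicycle; on the way to the transition state C9 and C1 have become more positive by 0.11 e and 0.11 e: the two largest such shifts among the labelled atoms. Of the whole shift in charge on the labelled atoms the larger part lies before the transition state. Added up over the changing bonds that end at one atom, the Wiberg orders at the reactant end of the path, at the transition state and at the product end come to: O5 (C9-O5 and N6-O5): 1.92, 1.69, 1.87, lowest at the transition state; C9 (C9-O5 and C2-C9): 1.60, 1.65, 1.88, at the transition state neither lowest nor highest by as much as 0.10; C1 (C1-N6 and C1-C4): 1.63, 1.80, 1.92, at the transition state neither lowest nor highest by as much as 0.10.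

For the furan and the nitroso compound to reach the ring of six atoms, the calculation gives a barrier in electronic energy above the separated molecules at ωB97M-V/def2-TZVP//B3LYP-D3(BJ)/def2-SVP in the gas phase that comes to 19.7 kcal/mol.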